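`C=CC[N+:9](=[CH2:1])[O-:4].COB(OC)[CH:7]=[CH2:2]`

Notes to self, starting from the drawing. N9 carries the allyl group and stands between C1, a bare methylene end, and O4, which bears the formal negative charge, with the formal positive charge on N9. On the other partner, C7 carries the dimethoxyboryl group and C2 is a bare methylene end. The reaction as drawn: `C=CC[N+:9](=[CH2:1])[O-:4].COB(OC)[CH:7]=[CH2:2]>>C=CC[N:9]1[CH2:1][CH2:2][C@H:7](B(OC)OC)[O:4]1`. As drawn, from left to right, this step is a 1,3-dipolar cycloaddition of a nitrone to an alkene. C1-C2 and O4-C7 form, while C1-N9 and C2-C7 each drop to a single bond.

What I want pinned down is what "the barrier" of this one saddle point means, since several correct numbers can go by that name.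

First, the blind view from the structures. The forecaster expected a concerted path over one transition state. It reasoned that a nitrone and a lightly activated alkene should meet a barrier in the ordinary range for such additions. The forecaster expected a strongly downhill step, because one carbon-carbon pi bond and the nitrone pi system would turn into two new sigma bonds. It reasoned that the five-membered ring should cost little. It expected the weak nitrogen-oxygen bond to stay in place.

Time to put the saddle point on an energy scale. The setting, unless another is named: electronic energy, ωB97M-V/def2-TZVP//B3LYP-D3(BJ)/def2-SVP, the gas phase, with a barrier measured from the separated molecules. The starting figure is a 5.5 kcal/mol barrier at ωB97M-V/def2-TZVP//B3LYP-D3(BJ)/def2-SVP in the gas phase, in electronic energy, above the separated molecules. The blind forecast of 13.5 kcal/mol for the barrier in electronic energy above the separated molecules at ωB97M-V/def2-TZVP//B3LYP-D3(BJ)/def2-SVP in the gas phase came out 8.0 kcal/mol too high.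

Next, the kinds of energy, one at a time. Zero-point energy is the vibrational energy a molecule keeps even in its lowest vibrational state. With it included, the calculation has a 7.2 kcal/mol barrier at ωB97M-V/def2-TZVP//B3LYP-D3(BJ)/def2-SVP in the gas phase, in electronic energy with zero-point energy, above the separated molecules. Enthalpy comes next, with a 6.5 kcal/mol barrier at ωB97M-V/def2-TZVP//B3LYP-D3(BJ)/def2-SVP in the gas phase, in enthalpy, above the separated molecules. The harmonic free energy shows a 20.4 kcal/mol barrier at ωB97M-V/def2-TZVP//B3LYP-D3(BJ)/def2-SVP in the gas phase, in free energy (harmonic, 1 atm), above the separated molecules. Treating the low modes after Grimme gives a 21.3 kcal/mol barrier at ωB97M-V/def2-TZVP//B3LYP-D3(BJ)/def2-SVP in the gas phase, in free energy (low modes after Grimme, 1 atm), above the separated molecules. Switch the standard state and the harmonic treatment has an 18.5 kcal/mol barrier at ωB97M-V/def2-TZVP//B3LYP-D3(BJ)/def2-SVP in the gas phase, in free energy (harmonic, 1 M), above the separated molecules. The low-mode treatment then has a 19.4 kcal/mol barrier at ωB97M-V/def2-TZVP//B3LYP-D3(BJ)/def2-SVP in the gas phase, in free energy (low modes after Grimme, 1 M), above the separated molecules.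

So far every count began at the separated molecules. The two partners also form a complex at the reactant end of the path, and that minimum is a starting point of its own. Counting from it, the calculation has a 14.0 kcal/mol barrier at ωB97M-V/def2-TZVP//B3LYP-D3(BJ)/def2-SVP in the gas phase, in electronic energy, above the complex of the two partners. The harmonic free energy from the same complex shows a 17.0 kcal/mol barrier at ωB97M-V/def2-TZVP//B3LYP-D3(BJ)/def2-SVP in the gas phase, in free energy (harmonic, 1 M), above the complex of the two partners.

Last, where the step leads. The blind forecast of -28.0 kcal/mol for the reaction energy in electronic energy between the separate, relaxed molecules of the two sides at ωB97M-V/def2-TZVP//B3LYP-D3(BJ)/def2-SVP in the gas phase came out 6.0 kcal/mol too high. The path has a reaction energy of -24.5 kcal/mol at ωB97M-V/def2-TZVP//B3LYP-D3(BJ)/def2-SVP in the gas phase, in electronic energy, between the minima at the two ends of the path. The step has a reaction energy of -34.0 kcal/mol at ωB97M-V/def2-TZVP//B3LYP-D3(BJ)/def2-SVP in the gas phase, in electronic energy, between the separate, relaxed molecules of the two sides.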